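Which bonds have to be made and broken in `COC(OC)[C:9](=[CH2:7])[CH-:6][N+:2]#[C:3]C>>COC(OC)[C:9]1=[CH:6][N:2]=[C:3](C)[CH2:7]1`? C3-C7 has to be made, and no bond has to be broken.

As drawn, from left to right, this step is a 1,5-electrocyclisation of a C-vinyl nitrile ylide.

What stands at the reacting atoms of the reactant? C7 is a methylene end, double-bonded to C9. C9 bears the dimethoxymethyl group and is joined by a single bond to C6. C6 carries one hydrogen and the formal negative charge, and it is bonded to N2, which carries the formal positive charge. N2 is triple-bonded to C3, and C3 bears a methyl group.

Which drawn bonds change their order? C9-C7 drops to a single bond. C6-C9 rises to a double bond. C3-N2 is drawn triple in the reactant and double in the product.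

What is new in the product? It is a neutral five-membered ring, closed by C3-C7. C7 is now a ring methylene bonded to C3 and C9, and the formal charges are gone.

In this class one molecule passes through the saddle point; its barriers here are measured from the reactant at its lowest located minimum, at B3LYP-D3(BJ)/def2-SVP, gas phase, on that level's own geometries and harmonic frequencies. No vibration is ever at rest; what all of them keep at absolute zero is the zero-point energy, and its change enters the barrier. A correction of -0.3 kcal/mol leads from this step's barrier of 13.1 kcal/mol in electronic energy to 12.8 kcal/mol with zero-point energy. 73 steps of the class are counted: their median correction is -0.5 kcal/mol, and four of five run from -0.6 kcal/mol to -0.3 kcal/mol; this step's correction lies at the upper end of that range. On a further step of the class take 0.5 kcal/mol off the electronic barrier and keep a margin of 0.2 kcal/mol: that held in at least four of five counted steps. What the median correction gives here, 12.6 kcal/mol, misses the computed 12.8 kcal/mol by 0.2 kcal/mol: inside the margin.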